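`CC[n:4]1[n:3][c:7](-c2ncco2)[o:8][c:6]1=O`

Two bonds have to break in this step, C7-O8 and N4-C6, and the drawing marks no bond as new: `CC[n:4]1[n:3][c:7](-c2ncco2)[o:8][c:6]1=O>>CC[N-:4][N+:3]#[C:7]c1ncco1.O=[C:6]=[O:8]`. As drawn, from left to right, this step is a loss of carbon dioxide from a 1,3,4-oxadiazol-2(3H)-one to a nitrile imine. The reactant `CC[n:4]1[n:3][c:7](-c2ncco2)[o:8][c:6]1=O` holds a five-membered ring of N3, N4, C6, O8 and C7. N4 carries the ethyl group, C7 carries the oxazole ring, and C6 carries the carbonyl oxygen outside the ring. Both bonds that break belong to this ring, and they flank the pair C6 and O8. Cutting them leaves three of the five ring bonds in place. C6-O8, drawn single in the ring, stays in carbon dioxide `O=C=O`, where it is drawn double. N3-N4 and C7-N3 stay in the other fragment, `CC[N-:4][N+:3]#[C:7]c1ncco1`, a chain of N4, N3 and C7 with the ethyl group at one end and the oxazole ring at the other. C7-N3, drawn double in the ring, is drawn triple in this chain, where N3 bears a formal positive charge and N4 a formal negative one. The ethyl group and the oxazole ring hold no bond that is drawn as broken. What remains open is how these changes are spaced along the path and how high the path climbs.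

Throughout, energies are given in electronic energy at B3LYP-D3(BJ)/def2-SVP in the gas phase and a barrier is counted from the minimum at the reactant end of the path, unless something else is named. As for the bonds, by bond order is meant the Wiberg bond order in the IAO basis, by charge the IAO charge. The bonds to read along the path are C7-O8 and N4-C6: at 3% of the stretch of the path in which the bonds change, the electronic energy at B3LYP-D3(BJ)/def2-SVP in the gas phase is 17.1 kcal/mol above the minimum at the reactant end of the path, with C7-O8 at 1.51 Å (bond order 0.94), N4-C6 at 1.39 Å (1.09). Do the two ring bonds change together or one after the other? Along the path C7-O8 changes before N4-C6. Along the path the bonds change in one stage. C7-O8 reaches half of its change at 29% of the stretch of the path in which the bonds change, while N4-C6 reaches half of its change at 57% of that stretch.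

Where does the transition state lie? The transition state lies at 58% of that stretch. How high is that point? The calculation gives a 54.8 kcal/mol barrier at B3LYP-D3(BJ)/def2-SVP in the gas phase, in electronic energy, above the minimum at the reactant end of the path, and beside it stands a 62.2 kcal/mol barrier at ωB97M-V/def2-TZVP//B3LYP-D3(BJ)/def2-SVP in the gas phase, in electronic energy, above the minimum at the reactant end of the path. Which of the two ring bonds has come further at the transition state? At the transition state, N4-C6 is less advanced than C7-O8. Judged by how far the bond changes have come at the transition state, 70% on average (under 40% early, over 60% late), the transition state is late; the per cent of the stretch says where it lies on the way, which is another measure.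

C7-O8 and N4-C6 are then read once more: at 75% of the stretch of the path in which the bonds change, the electronic energy at B3LYP-D3(BJ)/def2-SVP in the gas phase is 52.9 kcal/mol above the minimum at the reactant end of the path, with C7-O8 at 2.62 Å (bond order 0.05), N4-C6 at 1.93 Å (0.33). From the point at 75% of that stretch the energy has 13.6 kcal/mol yet to fall to the minimum at the product end of the path. The calculation gives a reaction energy of 39.3 kcal/mol at B3LYP-D3(BJ)/def2-SVP in the gas phase, in electronic energy, between the minima at the two ends of the path.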